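`CO[c:9]1o[cH:1][cH:7][cH:3]1.Fc1cc(F)cc(C[CH:6]=[O:5])c1`

C9 of the furan `CO[c:9]1[cH:3][cH:7][cH:1]o1` carries a methoxy group and is bonded to the ring oxygen. C1, bonded to that same oxygen, carries a hydrogen. In the aldehyde `[O:5]=[CH:6]Cc1cc(F)cc(F)c1`, C6 is the carbonyl carbon, double-bonded to O5 and joined to a methylene group that leads to a difluorophenyl ring.

What is drawn? The step reads `CO[c:9]1o[cH:1][cH:7][cH:3]1.Fc1cc(F)cc(C[CH:6]=[O:5])c1>>CO[C@:9]12O[C@H:1]([CH:7]=[CH:3]1)[O:5][C@@H:6]2Cc1cc(F)cc(F)c1`.

As drawn, from left to right, this step is a hetero-Diels-Alder reaction of a diene with a heterodienophile.

C9-C6 forms and C1-O5 forms. C6-O5 drops to a single bond, C9-C3 and C7-C1 drop to single bonds, and C3-C7 rises to a double bond. At the transition state the reacting atoms form a ring of six atoms, endo.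

What might one foresee from the structures? The forecaster reasoned that the methoxy group on C9 would push density toward C1 and make that carbon the natural nucleophile. The forecaster judged the pairing of C6 with C9 and of O5 with C1 to be a mismatch. It expected that mismatch, the poor dienophile character of an unactivated aliphatic aldehyde and the stabilisation lost by the furan to push the barrier up. For the reaction energy, the forecaster reasoned that two new sigma bonds would replace the carbonyl pi bond and one furan pi bond. It expected the lost stabilisation and the bridged bicycle to eat much of that gain. The forecaster thought the acetal at C1 and the fully substituted C9 would give some back. It concluded that the step should be downhill.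

How high is the saddle point? The level is ωB97M-V/def2-TZVP//B3LYP-D3(BJ)/def2-SVP in the gas phase, the energies are given in electronic energy and a barrier is counted from the separated molecules, unless something else is named. The calculation finds a 23.0 kcal/mol barrier at ωB97M-V/def2-TZVP//B3LYP-D3(BJ)/def2-SVP in the gas phase, in electronic energy, above the separated molecules. The blind forecast of 28.0 kcal/mol for the barrier in electronic energy above the separated molecules at ωB97M-V/def2-TZVP//B3LYP-D3(BJ)/def2-SVP in the gas phase came out 5.0 kcal/mol too high.

What does each kind of energy make of the same saddle point? Zero-point energy brings a 24.6 kcal/mol barrier at ωB97M-V/def2-TZVP//B3LYP-D3(BJ)/def2-SVP in the gas phase, in electronic energy with zero-point energy, above the separated molecules. Enthalpy comes with a 23.8 kcal/mol barrier at ωB97M-V/def2-TZVP//B3LYP-D3(BJ)/def2-SVP in the gas phase, in enthalpy, above the separated molecules. The harmonic free energy carries a 39.3 kcal/mol barrier at ωB97M-V/def2-TZVP//B3LYP-D3(BJ)/def2-SVP in the gas phase, in free energy (harmonic, 1 atm), above the separated molecules.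

The treatment of low modes after Grimme gives each vibration an entropy between that of a harmonic oscillator and that of a free rotor, closer to the rotor the softer the vibration, while zero-point energy and enthalpy stay harmonic. This treatment brings a 39.7 kcal/mol barrier at ωB97M-V/def2-TZVP//B3LYP-D3(BJ)/def2-SVP in the gas phase, in free energy (low modes after Grimme, 1 atm), above the separated molecules. The other standard state comes with a 37.4 kcal/mol barrier at ωB97M-V/def2-TZVP//B3LYP-D3(BJ)/def2-SVP in the gas phase, in free energy (harmonic, 1 M), above the separated molecules. Its counterpart for the soft modes is a 37.8 kcal/mol barrier at ωB97M-V/def2-TZVP//B3LYP-D3(BJ)/def2-SVP in the gas phase, in free energy (low modes after Grimme, 1 M), above the separated molecules.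

From where is the climb counted? The two partners also form a complex, and that minimum is a starting point of its own. From there the calculation has a 30.2 kcal/mol barrier at ωB97M-V/def2-TZVP//B3LYP-D3(BJ)/def2-SVP in the gas phase, in electronic energy, above the complex of the two partners. The same zero carries a 33.0 kcal/mol barrier at ωB97M-V/def2-TZVP//B3LYP-D3(BJ)/def2-SVP in the gas phase, in free energy (harmonic, 1 M), above the complex of the two partners.

Where does the step lead? The path has a reaction energy of 4.6 kcal/mol at ωB97M-V/def2-TZVP//B3LYP-D3(BJ)/def2-SVP in the gas phase, in electronic energy, between the minima at the two ends of the path. The same path carries a reaction energy of 11.5 kcal/mol at B3LYP-D3(BJ)/def2-SVP in the gas phase, in electronic energy, between the minima at the two ends of the path. The two sides have a reaction energy of -3.0 kcal/mol at ωB97M-V/def2-TZVP//B3LYP-D3(BJ)/def2-SVP in the gas phase, in electronic energy, between the separate, relaxed molecules of the two sides. The blind forecast of -9.0 kcal/mol for the reaction energy in electronic energy between the separate, relaxed molecules of the two sides at ωB97M-V/def2-TZVP//B3LYP-D3(BJ)/def2-SVP in the gas phase came out 6.0 kcal/mol too low.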